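Bonds to make, by label, in `C/[N+:5]([O-:8])=[CH:3]/C#N.CS(=O)(=O)[C:9]#[N:1]>>CS(=O)(=O)[C:9]1=[N:1][C@@H:3](C#N)[N:5](C)[O:8]1`: C3-N1 and O8-C9.

As drawn, from left to right, this step is a 1,3-dipolar cycloaddition of a nitrone to a nitrile.

Note to self, keep the partners straight. The nitrone is `C/[N+:5]([O-:8])=[CH:3]/C#N`: C3 carries one hydrogen and a cyano group and is double-bonded to N5, N5 carries a methyl group and a formal plus charge, and O8 is bonded to N5 and has a formal minus charge. The nitrile is `CS(=O)(=O)[C:9]#[N:1]`: C9 is triple-bonded to N1, and its other bond runs to the sulfur of a methanesulfonyl group. Careful here: the nitrone has a nitrile function of its own, the cyano group on C3. That one has no label and stays as it is; the reacting triple bond is the labelled one in the other molecule.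

The pairing: C3, the carbon end of the nitrone, bonds to N1, the nitrogen end of the nitrile, and O8, the oxygen end of the nitrone, bonds to C9. No atom leaves. C3-N5 drops to a single bond, and N1-C9 drops to a double bond, both as drawn. At the saddle point the reacting atoms C3, N5, O8, C9 and N1 form a ring of five atoms.

The product `C[N:5]1[O:8][C:9](S(C)(=O)=O)=[N:1][C@H:3]1C#N` has a new ring of five atoms, closed by the two new bonds. C3 now bears its hydrogen and cyano group on a stereocentre, C9 bears the methanesulfonyl group and O8, and N5 is neutral with its methyl group.

Gas phase, electronic energies, barriers from the separated molecules; the geometries come from B3LYP-D3(BJ)/def2-SVP.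

Between M06-2X/def2-TZVP and ωB97M-V/def2-TZVP this step's barrier moves by -0.9 kcal/mol: from 11.1 kcal/mol to 10.2 kcal/mol.

Its class, 49 steps computed alike, has a median of -1.3 kcal/mol for that change, with eight of ten from -1.9 kcal/mol to -0.8 kcal/mol: this step lies inside that span.

What to allow for on a next step of this class computed alike: 0.6 kcal/mol around the barrier at M06-2X/def2-TZVP with the class's median added, as in eight of ten or more of these steps.

This step's own sum, 9.8 kcal/mol, misses its barrier at ωB97M-V/def2-TZVP by 0.4 kcal/mol: within the allowance; without the median added the miss is 0.9 kcal/mol; this step is one of the 49 steps counted.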